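Let us put the step on the board and take our time with it: `C[C:5]1(C)[CH:1]=[C:3](c2cccnc2)[CH:7]=[CH:4][S:6]1>>C[C:5](C)=[CH:1]/[C:3](c1cccnc1)=[CH:7]\[CH:4]=[S:6]`.

The forecaster thought of the sigma bond and the two double bonds of the ring reorganising as one set of six electrons into an open conjugated chain. As drawn, from left to right, this step is a six-electron ring opening of a 2H-thiopyran, in which the bond from sulfur to the saturated ring carbon breaks, to an open-chain thiocarbonyl compound with a cis middle double bond.

Let us read the drawing slowly, atom by atom. The ring of the reactant has six atoms. S6 is bonded to C4 and to C5. C5 carries two methyl groups and is also bonded to C1. C3 carries the pyridine ring. Double bonds are drawn at C1-C3 and C7-C4. S6-C5 breaks, so the ring is open on the right-hand side. There the double bonds are drawn at C5-C1, C3-C7 and S6-C4, while C1-C3 and C7-C4 are drawn single.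

Now we follow the forecaster's thinking. The forecaster reasoned that the two methyl groups on C5 would make S6-C5 the weakest sigma bond of the ring. It judged that a carbon-sulfur double bond would be a poor pi bond compared with the carbon-carbon double bond it mistakenly counted as given up in the ring (the carbon-carbon double bonds only shift, and the net loss is the S6-C5 sigma bond), and it concluded that the open form would lie above the closed one. The forecaster reasoned that this cost would push the transition state toward the product and would leave S6-C5 stretched beyond a normal carbon-sulfur single bond. The forecaster assumed that the cyclic geometry would keep the two atoms within bonding reach. The forecaster reasoned that the loss of ring rigidity would soften the barrier a little, but that the weak thiocarbonyl group would keep it up. The forecaster inferred a value for the barrier, a value for the stretched S6-C5 distance and a late transition state.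

We clear a corner of the board and turn to the calculation. What follows is free energy (harmonic, 1 atm) at ωB97M-V/def2-TZVP on geometries from B3LYP-D3(BJ)/def2-SVP in the gas phase, with each barrier counted from the reactant at its lowest located minimum, wherever nothing else is named.

How high is the climb? On the geometries optimised at B3LYP-D3(BJ)/def2-SVP, the saddle point's and those of the minima on both sides, the barrier in free energy (harmonic, 1 atm) above the reactant at its lowest located minimum in the gas phase comes to 19.9 kcal/mol at B3LYP-D3(BJ)/def2-SVP, 19.1 kcal/mol at B3LYP/6-31G(d), 26.0 kcal/mol at M06-2X/6-311+G(d,p), 26.3 kcal/mol at ωB97X-D/def2-SVP and 28.4 kcal/mol at ωB97M-V/def2-TZVP. The blind forecast of 30.0 kcal/mol for the barrier in free energy (harmonic, 1 atm) above the reactant at its lowest located minimum at ωB97M-V/def2-TZVP//B3LYP-D3(BJ)/def2-SVP in the gas phase proved 1.6 kcal/mol too high, which counts as a hit.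

Let us carry the energy across to the far side of the step. From ring to open chain, the calculation has a reaction energy of 15.2 kcal/mol at ωB97M-V/def2-TZVP//B3LYP-D3(BJ)/def2-SVP in the gas phase, in free energy (harmonic, 1 atm), between the reactant and the product, each at its lowest located minimum.

Does a surrounding medium move the climb? Going from the gas phase to the SMD (solvation model based on density) continuum model of acetonitrile at B3LYP-D3(BJ)/def2-SVP, in electronic energy, moves the barrier, counted from the reactant at its lowest located minimum, by 0.4 kcal/mol: the two values count as about the same. Going from the gas phase to the SMD (solvation model based on density) continuum model of toluene at B3LYP-D3(BJ)/def2-SVP, in electronic energy, moves the barrier, counted from the reactant at its lowest located minimum, by 0.3 kcal/mol: the two values count as about the same.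

We come now to the saddle point itself, and we take the bond that breaks, S6-C5. The optimised structures give an S6-C5 distance of 1.86 Å at the reactant end of the path, and next comes an S6-C5 distance of 2.63 Å at the transition state. The forecast of 2.35 Å for S6-C5 proved 0.28 Å too short.

How far have the bonds come at that point? By bond order is meant the Wiberg bond order in the IAO basis, by charge the IAO charge, at B3LYP-D3(BJ)/def2-SVP. The saddle point shows a bond order of 0.28 for S6-C5 at the transition state. Along the chain it also shows a bond order of 1.54 for S6-C4, a bond order of 1.47 for C5-C1 and a bond order of 1.37 for C3-C7. The two remaining ring bonds stand with a bond order of 1.31 for C1-C3 and a bond order of 1.39 for C7-C4.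

The charges on the two atoms of the breaking bond come next, with 0.17 e on S6 at the reactant end of the path and -0.01 e on C5. Set beside them are -0.07 e on S6 at the transition state and 0.13 e on C5.

We can now mark the saddle point on the path. S6-C5 has made 73% of its change in bond order, and along the path the bonds change in one stage. As for its place between the two ends, the blind forecast that the transition state would be late holds: the saddle point is late.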